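Take the reaction as drawn, `c1ccc(O[C:4](=[CH2:8])[N-:1][N+:7]#[C:9]c2ccccc2)cc1>>c1ccc(O[C:4]2=[N:1][N:7]=[C:9](c3ccccc3)[CH2:8]2)cc1`, and read off what sits at the reacting atoms: a phenoxy group on C4, a phenyl group on C9, and two hydrogens on C8. As drawn, from left to right, this step is a 1,5-electrocyclisation of an N-vinyl nitrile imine. What do you have on the left? Follow the chain of five atoms from one end to the other: C8, C4, N1, N7, C9. C8 is a methylene end, joined by a double bond to C4. C4 also carries the phenoxy oxygen and a single bond to N1. N1 bears the formal negative charge, and its neighbour N7 bears the formal positive charge. N7 is joined to C9 by a triple bond, and C9 holds the phenyl group at the other end of the chain.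

Which bonds have to change? You bring the two ends of the chain together, so C9-C8 forms. In the same step, C4-C8 drops to a single bond, N1-C4 rises to a double bond, and the triple bond C9-N7 becomes a double bond. Does anything break? Nothing does: every atom keeps the neighbours it had, and C9 and C8 each gain one. Both benzene rings, the one in the phenoxy group and the one on C9, take no part in these changes.

And what is new on the right? You get a five-membered ring of C4, N1, N7, C9 and C8, with the two nitrogens adjacent and both formal charges gone. C4 now bears the phenoxy group and a double bond to N1, C9 bears the phenyl group and a double bond to N7, and C8 is a ring methylene between them.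

Counted from the reactant at its lowest located minimum: electronic energies, gas phase, geometries from B3LYP-D3(BJ)/def2-SVP throughout. Between B3LYP/def2-SVP and B3LYP-D3(BJ)/def2-SVP this step's barrier moves by +2.2 kcal/mol: from 16.3 kcal/mol to 18.5 kcal/mol. For that change the class's median is -1.5 kcal/mol over 100 steps computed alike; eight of ten lie between -2.0 kcal/mol and -0.7 kcal/mol; this step lies over the upper end of that span. The barrier at B3LYP/def2-SVP with the class's median added came within 0.8 kcal/mol of the barrier at B3LYP-D3(BJ)/def2-SVP in eight of ten or more of these steps: allow for as much on a next step of the class. For this step the sum is 14.8 kcal/mol and the barrier at B3LYP-D3(BJ)/def2-SVP 18.5 kcal/mol: 3.7 kcal/mol apart, outside the allowance; without the median added the miss is 2.2 kcal/mol; this step is one of the 100 steps counted.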